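`C[C:2]1=[N+:8]([O-:4])CCC1.C/[CH:7]=[CH:9]/C>>C[C@@:2]12CCC[N:8]1[O:4][C@H:9](C)[C@H:7]2C`

`C[C:2]1=[N+:8]([O-:4])CCC1.C/[CH:9]=[CH:7]/C=O>>C[C@@:2]12CCC[N:8]1[O:4][C@H:9](C)[C@H:7]2C=O`

As drawn, from left to right, either reaction is a 1,3-dipolar cycloaddition of a nitrone to an alkene.

Same in both: the nitrone. It is a ring of five atoms, N8, C2 and three methylene carbons, with a methyl group on C2 and a double bond between C2 and N8. O4 sits on N8; N8 carries the formal plus charge and O4 the minus. The alkene is also the same in part: the double bond runs between C7 and C9, C9 carries a methyl group, and the two end groups are trans. In each reaction two bonds form: C2-C7 closes at the carbon end of the nitrone and O4-C9 closes at the oxygen end. C2-N8 drops to a single bond, C7-C9 drops to a single bond, and no bond breaks outright.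

The one change is the group on C7. The methyl member has a methyl group there, and the formyl member has a formyl group. That group sits directly on a reacting atom: C7 is one end of the new bond C2-C7.

Each product is a neutral bicycle. A new ring of five atoms, the isoxazolidine C2, C7, C9, O4, N8, shares the bond between C2 and N8 with the original ring. C2 and C9 each hold a methyl group, and C7 holds the varied group.

The numbers compared are electronic energies in the gas phase; either member's barrier starts from the separated molecules; both levels use one set of geometries, optimised at B3LYP-D3(BJ)/def2-SVP; a gap is called only where it is larger than 1.0 kcal/mol. Where a member can go endo or exo, its exo transition state is the one taken; the endo paths are not compared here.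

The methyl member's barrier stands at 14.6 kcal/mol and the formyl member's at 5.5 kcal/mol at B3LYP-D3(BJ)/def2-SVP; between the two lies a gap of 9.1 kcal/mol, the formyl member being the lower.

At B3LYP-D3(BJ)/def2-TZVP the barrier is 20.5 kcal/mol for the methyl member and 11.2 kcal/mol for the formyl member: the two lie 9.3 kcal/mol apart, and the formyl member has the lower barrier.

Set against B3LYP-D3(BJ)/def2-SVP, B3LYP-D3(BJ)/def2-TZVP moves the methyl member's barrier by +5.9 kcal/mol and the formyl member's by +5.7 kcal/mol; taken as the formyl member's barrier less the methyl member's, the gap is -9.1 kcal/mol at B3LYP-D3(BJ)/def2-SVP and -9.3 kcal/mol at B3LYP-D3(BJ)/def2-TZVP, a move of 0.2 kcal/mol.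

Over 436 counted pairs, made of 554 reactions of this class, barriers move by 5.5 kcal/mol in the median, gaps by 0.5 kcal/mol, each taken without its sign; in eight of ten pairs the gap moves by 1.0 kcal/mol at most; the order that is called at B3LYP-D3(BJ)/def2-SVP, in 321 pairs, stands at B3LYP-D3(BJ)/def2-TZVP in 289, is turned round in 2 and is too close to call in 30; this pair is among those counted.

As for a further pair of this class, carry the gap over from B3LYP-D3(BJ)/def2-SVP to B3LYP-D3(BJ)/def2-TZVP unchanged and allow 1.0 kcal/mol, which covers eight cases of ten; a single barrier is another matter: its median move, 5.5 kcal/mol, is at least twice the gap's, 0.5 kcal/mol; these numbers are on the change of level alone, not on how true either level is.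

This pair's gap moves by 0.2 kcal/mol, within the allowance of 1.0 kcal/mol; the pair's order holds: the formyl member has the lower barrier at B3LYP-D3(BJ)/def2-SVP and at B3LYP-D3(BJ)/def2-TZVP.

How often such an estimate holds was counted on some computed cases of the class; for further cases it may hold less often.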